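In the diazo compound `COC(=O)[C:1](C#N)=[N+:6]=[N-:8]` the carbon C1 carries a methyl ester group and a cyano group and is joined to N6, which in turn is joined to the terminal nitrogen N8. In the alkyne `CC(=O)[C:4]#[CH:3]` an acetyl group stands on C4, while C3 bears only a hydrogen. The product `COC(=O)[C@:1]1(C#N)[N:6]=[N:8][C:4](C(C)=O)=[CH:3]1` is a ring of five atoms. C1-C3 forms and N8-C4 forms in the same step. C1-N6 drops to a single bond, and C3-C4 drops to a double bond. At the transition state the reacting atoms form a ring of five atoms.

From the structures alone, the forecaster reasoned that the ester and cyano groups should make the diazo compound a weaker donor than a simple diazoalkane. It reasoned that the acetyl group should polarise the triple bond toward attack at the terminal carbon, so that the orientation drawn would be the matched one. Because both partners were thought to be poor in electrons, the forecaster expected a frontier gap that would keep the barrier from being tiny. The quaternary centre was expected to add some cost. For the reaction energy the forecaster argued that two pi bonds would be traded for two sigma bonds. It expected the diazo compound to give up its conjugation with the two groups on the carbon, and it expected a release of energy short of what a fully delocalised ring would give.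

An energy now needs its convention: the level is ωB97M-V/def2-TZVP//B3LYP-D3(BJ)/def2-SVP in the gas phase and the energies are given in electronic energy, unless something else is named; a barrier is counted from the separated molecules. For the saddle point the calculation finds a barrier of 18.5 kcal/mol in electronic energy above the separated molecules at ωB97M-V/def2-TZVP//B3LYP-D3(BJ)/def2-SVP in the gas phase. The blind forecast of 17.0 kcal/mol for the barrier in electronic energy above the separated molecules at ωB97M-V/def2-TZVP//B3LYP-D3(BJ)/def2-SVP in the gas phase was 1.5 kcal/mol too low, which counts as a hit. On the product side stands a reaction energy in electronic energy between the separate, relaxed molecules of the two sides at ωB97M-V/def2-TZVP//B3LYP-D3(BJ)/def2-SVP in the gas phase that comes to -43.4 kcal/mol. As to this second quantity, the blind forecast of -42.0 kcal/mol for the reaction energy in electronic energy between the separate, relaxed molecules of the two sides at ωB97M-V/def2-TZVP//B3LYP-D3(BJ)/def2-SVP in the gas phase was 1.4 kcal/mol too high, which counts as a hit.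

The same saddle point can be quoted in other kinds of energy. With the vibrational ground level included, going from electronic energy to electronic energy with zero-point energy at B3LYP-D3(BJ)/def2-SVP in the gas phase moves the barrier, counted from the separated molecules, by 0.5 kcal/mol, which counts as about the same. Next, going from electronic energy to enthalpy at B3LYP-D3(BJ)/def2-SVP in the gas phase moves the barrier, counted from the separated molecules, by 0.2 kcal/mol, which counts as about the same. The free energy is a different matter: going from electronic energy to free energy (harmonic, 1 atm) at B3LYP-D3(BJ)/def2-SVP in the gas phase raises the barrier, counted from the separated molecules, by 12.6 kcal/mol. With the low modes treated after Grimme, the computed value is a barrier of 32.3 kcal/mol in free energy (low modes after Grimme, 1 atm) above the separated molecules at ωB97M-V/def2-TZVP//B3LYP-D3(BJ)/def2-SVP in the gas phase. The standard state of a free energy for dissolved species refers every species to a fixed unit molar concentration in place of a fixed unit pressure of gas. In that state the result is a barrier of 30.4 kcal/mol in free energy (low modes after Grimme, 1 M) above the separated molecules at ωB97M-V/def2-TZVP//B3LYP-D3(BJ)/def2-SVP in the gas phase.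

The level can be varied as well: with the saddle point and the minima on both sides kept as optimised at B3LYP-D3(BJ)/def2-SVP, the barrier in electronic energy above the separated molecules in the gas phase comes to 13.9 kcal/mol at B3LYP-D3(BJ)/def2-SVP, 15.1 kcal/mol at PBE0-D3(BJ)/def2-TZVP, 17.9 kcal/mol at ωB97X-D/def2-SVP and 18.5 kcal/mol at ωB97M-V/def2-TZVP. Against the geometry's own level, in electronic energy in the gas phase, the change from B3LYP-D3(BJ)/def2-SVP to PBE0-D3(BJ)/def2-TZVP//B3LYP-D3(BJ)/def2-SVP raises the barrier, counted from the separated molecules, by 1.2 kcal/mol. Likewise, in electronic energy in the gas phase, the change from B3LYP-D3(BJ)/def2-SVP to ωB97X-D/def2-SVP//B3LYP-D3(BJ)/def2-SVP raises the barrier, counted from the separated molecules, by 4.0 kcal/mol.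

The media come at the end. For acetonitrile, going from the gas phase to a conductor-like polarizable continuum model of acetonitrile at B3LYP-D3(BJ)/def2-SVP, in electronic energy, raises the barrier, counted from the separated molecules, by 2.4 kcal/mol, and going from the gas phase to the SMD (solvation model based on density) continuum model of acetonitrile at B3LYP-D3(BJ)/def2-SVP, in electronic energy, raises the barrier, counted from the separated molecules, by 1.4 kcal/mol. For toluene, going from the gas phase to a conductor-like polarizable continuum model of toluene at B3LYP-D3(BJ)/def2-SVP, in electronic energy, raises the barrier, counted from the separated molecules, by 1.3 kcal/mol, and going from the gas phase to the SMD (solvation model based on density) continuum model of toluene at B3LYP-D3(BJ)/def2-SVP, in electronic energy, moves the barrier, counted from the separated molecules, by 0.7 kcal/mol, which counts as about the same.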